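Bonds at stake in `C/[C:6](C1OCCO1)=[S+:4]\[O-:1].O=C[CH:5]=[CH2:2]>>C[C@:6]1(C2OCCO2)[S:4][O:1][C@H:5](C=O)[CH2:2]1`: C6-C2 forms, O1-C5 forms, C6-S4 drops to a single bond, and C2-C5 drops to a single bond.

As drawn, from left to right, this step is a 1,3-dipolar cycloaddition of a sulfine (a thiocarbonyl oxide) to an alkene.

The sulfine is `C/[C:6](=[S+:4]\[O-:1])C1OCCO1`. S4 carries the formal plus charge, O1 carries the formal minus charge, and S4 is double-bonded to C6. Besides S4, C6 bears two groups as drawn: a methyl group and a saturated ring of two oxygens and three carbons, attached through the carbon between those two oxygens.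

The alkene is `[CH2:2]=[CH:5]C=O`. C5 is its inner alkene carbon, with one hydrogen and the formyl group. C2 is the methylene end. The formyl group's carbon-oxygen double bond is drawn the same on both sides, and that group takes no part in the bond list.

Note the pairing: the sulfine's carbon, C6, joins the methylene end, C2, while the sulfine's oxygen, O1, joins C5, the carbon holding the formyl group. S4 gets no new partner. S4-O1 is drawn single on both sides.

The product is `C[C@@:6]1(C2OCCO2)[CH2:2][C@@H:5](C=O)[O:1][S:4]1`. Its new five-membered ring runs C6, S4, O1, C5, C2 and back to C6, and the formal charges are gone. C6 is now a saturated ring carbon bearing the methyl group and the oxygen-containing ring, and C5 bears the formyl group and one hydrogen. Both are drawn as stereocentres.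

Gas phase, electronic energies, barriers from the separated molecules; the geometries come from B3LYP-D3(BJ)/def2-SVP.

From B3LYP-D3(BJ)/def2-SVP to ωB97M-V/def2-TZVP this step's barrier goes from 8.5 kcal/mol to 21.0 kcal/mol: by +12.5 kcal/mol.

For that change the class's median is +11.7 kcal/mol over 423 steps computed alike; eight of ten lie between +10.7 kcal/mol and +12.6 kcal/mol; this step lies inside that span.

What to allow for on a next step of this class computed alike: 1.0 kcal/mol around the barrier at B3LYP-D3(BJ)/def2-SVP with the class's median added, as in eight of ten or more of these steps.

For this step too the sum came within the allowance: 20.2 kcal/mol, 0.8 kcal/mol from its barrier at ωB97M-V/def2-TZVP.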